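The bonds to be made and broken come off the drawing: `C/[CH:3]=[N+:1](/C)[O-:8].C/[CH:2]=[CH:4]/[N+](=O)[O-]>>C[C@@H:3]1[N:1](C)[O:8][C@@H:4]([N+](=O)[O-])[C@@H:2]1C`. Two bonds form, C3-C2 and O8-C4. C3-N1 drops to a single bond. C2-C4 drops to a single bond. I see no pair of atoms that ends up apart.

Now I read the two molecules. C3 carries a methyl group and a hydrogen, and N1 carries a methyl group and O8. C2 carries a methyl group, and C4 carries the nitro group. In the product the atoms C3, N1, O8, C4 and C2 make a ring of five atoms. There N1 and O8 carry no formal charge. The nitro group stays on C4, and the methyl group stays on C2.

As drawn, from left to right, this step is a 1,3-dipolar cycloaddition of a nitrone to an alkene.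

The saddle point between the two ends has the endo shape, with the nitro group as the reference group. That gives me one structure to ask about. What is its barrier? One saddle point can be quoted as several numbers, all correct. I have to say which number I mean. How high is it at each level on the same geometries? How far does each change of level move it? What does a continuum medium do to it?

I fix the convention now: energies are given in electronic energy at M06-2X/def2-TZVP//B3LYP-D3(BJ)/def2-SVP in the gas phase and a barrier is counted from the separated molecules, unless something else is named. For this saddle point I write down a 14.9 kcal/mol barrier above the separated molecules, in electronic energy at M06-2X/def2-TZVP//B3LYP-D3(BJ)/def2-SVP in the gas phase.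

Now I keep the geometries and change the level alone. On the geometries optimised at B3LYP-D3(BJ)/def2-SVP, the saddle point's and those of the minima on both sides, the barrier in electronic energy above the separated molecules in the gas phase comes to 7.1 kcal/mol at B3LYP-D3(BJ)/def2-SVP, 14.2 kcal/mol at B3LYP-D3(BJ)/def2-TZVP, 5.6 kcal/mol at PBE0-D3(BJ)/def2-SVP and 14.9 kcal/mol at M06-2X/def2-TZVP. I take the shifts one at a time. Staying with one functional, going from B3LYP-D3(BJ)/def2-SVP to B3LYP-D3(BJ)/def2-TZVP//B3LYP-D3(BJ)/def2-SVP, in electronic energy in the gas phase, raises the barrier, counted from the separated molecules, by 7.1 kcal/mol. Staying on the same geometries, going from B3LYP-D3(BJ)/def2-SVP to PBE0-D3(BJ)/def2-SVP//B3LYP-D3(BJ)/def2-SVP, in electronic energy in the gas phase, lowers the barrier, counted from the separated molecules, by 1.5 kcal/mol.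

Last comes the medium, and I stay with the geometry's own level. Going from the gas phase to a conductor-like polarizable continuum model of acetonitrile at B3LYP-D3(BJ)/def2-SVP, in electronic energy, raises the barrier, counted from the separated molecules, by 2.7 kcal/mol. I turn to the second model. Going from the gas phase to a conductor-like polarizable continuum model of toluene at B3LYP-D3(BJ)/def2-SVP, in electronic energy, raises the barrier, counted from the separated molecules, by 1.6 kcal/mol.

Now, where the step leads. The step has a reaction energy of -20.6 kcal/mol between the minima at the two ends of the path, in electronic energy at B3LYP-D3(BJ)/def2-SVP in the gas phase. The path has a reaction energy of -25.2 kcal/mol between the minima at the two ends of the path, in electronic energy at M06-2X/def2-TZVP//B3LYP-D3(BJ)/def2-SVP in the gas phase.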